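Bonds to make and break in `O=[C:3]=[CH2:8].O=[C:7]=[CH2:4]>>O=[C:3]1[CH2:8][C:7](=O)[CH2:4]1`: C8-C7 and C3-C4 form, C8-C3 and C4-C7 each drop to a single bond. The step drawn here, read from left to right, is a [2+2] cycloaddition of two ketenes to a cyclobutane-1,3-dione.

Taking the partners one at a time. The molecule labelled at C3 and C8 is `O=[C:3]=[CH2:8]`: a chain of two carbons and one oxygen with C3 in the middle, double-bonded to the oxygen on one side and to C8 on the other. C8 is the methylene end and carries two hydrogens. The second molecule, `O=[C:7]=[CH2:4]`, is the same compound with other labels: C7 is the central carbon, double-bonded to its oxygen and to C4, and C4 is the methylene end with two hydrogens. Neither molecule has a substituent beyond those hydrogens, so the reacting atoms of each partner are a bare methylene carbon and a bare central carbon.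

The pairing as drawn is crossed: the methylene end of each molecule bonds to the central carbon of the other. C8 and C4 stay unbonded to each other, and so do C3 and C7. Nothing breaks outright. Each carbon keeps the carbon neighbour it started with, and each carbon-oxygen double bond stands as drawn on both sides of the arrow. The four hydrogens stay where they are, two on C8 and two on C4.

What is new in `O=[C:3]1[CH2:8][C:7](=O)[CH2:4]1` is a four-membered ring of carbon atoms, running C3, C8, C7, C4, in which C3 and C7 each bear a carbonyl oxygen and C8 and C4 each bear two hydrogens.

Both barriers count from the separated molecules, at B3LYP-D3(BJ)/def2-SVP in the gas phase, with geometries and harmonic frequencies of that level; in this class two molecules meet at the saddle point. The energy that vibrations keep at absolute zero, the zero-point energy, differs between starting point and saddle point: that difference is added. A correction of +2.8 kcal/mol leads from 18.9 kcal/mol in electronic energy to 21.7 kcal/mol with zero-point energy. 99 reactions counted for the class: a median correction of +1.2 kcal/mol, four in five between +0.7 kcal/mol and +1.7 kcal/mol. What to try on a further reaction of the class: add 1.2 kcal/mol, allow a margin of 0.5 kcal/mol; at least four cases in five stayed inside that. For this reaction the sum is 20.1 kcal/mol, the computed barrier 21.7 kcal/mol: a gap of 1.6 kcal/mol, outside the margin.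

How often such an estimate holds was counted on some computed cases of the class; for further cases it may hold less often.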